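`O=[C:9]=[CH:6]Cl.O=[N+]([O-])c1cccc([CH:8]=[O:7])c1>>O=[N+]([O-])c1cccc([C@@H:8]2[C@@H:6](Cl)[C:9](=O)[O:7]2)c1`

`O=[C:9]=[CH:6]Cl.FC(F)(F)c1cccc([CH:8]=[O:7])c1>>O=[C:9]1[C@H:6](Cl)[C@@H:8](c2cccc(C(F)(F)F)c2)[O:7]1`

Read from left to right, both reactions drawn here are of one class: each is a [2+2] cycloaddition of a ketene with a carbonyl compound to a beta-lactone.

Same in both reactions: the ketene partner and the reacting end of the other partner. The ketene carries a chlorine and a hydrogen on C6; C6 is double-bonded to C9, and C9 is double-bonded to its oxygen. The other partner is an aromatic aldehyde: C8 carries one hydrogen, is double-bonded to O7 and is attached directly to a benzene ring. Two bonds form in each reaction: C6-C8 joins the chlorine-bearing carbon of the ketene to the aldehyde carbon, and C9-O7 joins the central ketene carbon to the aldehyde oxygen. C6-C9 drops to a single bond and C8-O7 drops to a single bond; neither is lost, and no atom leaves either molecule. What differs is the aryl group on C8: the benzene ring has a nitro group in the 3-nitrophenyl member and a trifluoromethyl group in the 3-(trifluoromethyl)phenyl member. The ring itself sits right on C8, an atom that takes on a new bond. The changed substituent is further off, meta to the ring carbon attached to C8, and it is bonded to none of the reacting atoms. Each product is a four-membered ring of C6, C9, O7 and C8. C9 keeps its oxygen as a ring carbonyl, C6 holds the chlorine and a hydrogen, and C8 holds a hydrogen and the aryl group; both products are drawn with stereocentres at C6 and C8.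

The numbers compared are barriers at B3LYP-D3(BJ)/def2-SVP in the gas phase; the zero of both barriers is the separated molecules; both kinds of energy rest on the geometries computed at B3LYP-D3(BJ)/def2-SVP, and the harmonic frequencies are computed there too; at 1.0 kcal/mol or less a gap counts as too close to call; 298.15 K and 1 atm, ideal gas, are the conditions of the free energies; from two separated molecules a barrier in free energy also counts the free motion that is lost when the two move as one at the saddle point, which the electronic energy leaves out.

In electronic energy the calculation gives 10.4 kcal/mol for the 3-nitrophenyl member and 9.8 kcal/mol for the 3-(trifluoromethyl)phenyl member; with 0.6 kcal/mol between the two, the barriers are too close to call.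

In free energy the barrier is 24.0 kcal/mol for the 3-nitrophenyl member and 22.5 kcal/mol for the 3-(trifluoromethyl)phenyl member; between the two lies a gap of 1.5 kcal/mol, the 3-(trifluoromethyl)phenyl member being the lower.

The barriers move by +13.6 kcal/mol for the 3-nitrophenyl member and by +12.7 kcal/mol for the 3-(trifluoromethyl)phenyl member between electronic energy and free energy: the gap (the 3-(trifluoromethyl)phenyl member's barrier less the 3-nitrophenyl member's) goes from -0.6 kcal/mol to -1.5 kcal/mol and so moves by 0.9 kcal/mol.

Over 461 counted pairs, made of 357 reactions of this class, 14.1 kcal/mol is the median size of a barrier's move and 0.3 kcal/mol that of a gap's; eight of ten gaps move by 0.8 kcal/mol or less; of the 338 pairs whose gap is called in electronic energy, the order is kept in free energy by 325, turned round by none and too close to call for 13; this pair is one of those counted.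

If a further pair of this class is in question, take the gap in electronic energy as the estimate of the gap in free energy, usually to within 0.8 kcal/mol; the barriers themselves move at least twice as far: 14.1 kcal/mol in the median against 0.3 kcal/mol; these numbers leave aside how near the harmonic treatment comes to the truth.

Worked on this pair: a move of 0.9 kcal/mol, beyond the 0.8 kcal/mol that eight of ten keep; too close to call in electronic energy, the pair's order is called in free energy: the 3-(trifluoromethyl)phenyl member has the lower barrier.

How often such an estimate holds was counted on some computed cases of the class; for further cases it may hold less often.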